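`C[C-:8]=[N+:4]=[N:2]N.[NH3:7]`

Two bonds have to be made and one has to go: C8-H7 forms, N2-N7 forms, and N7-H7 breaks. The whole change, with labels on the reacting atoms, is `C[C-:8]=[N+:4]=[N:2]N.[NH3:7]>>C/[CH:8]=[N:4]/[N:2](N)[NH2:7]`. The first reactant, `C[C-:8]=[N+:4]=[N:2]N`, is a chain in which C8 carries a methyl group and a formal negative charge, N4 carries the formal positive charge, and N2 bears an amino group. C8 is drawn with a double bond to N4, and N4 with a double bond to N2. The second reactant is ammonia, `[NH3:7]`, which brings both the hydrogen H7 and the nitrogen N7. In the product, `C/[CH:8]=[N:4]/[N:2](N)[NH2:7]`, the former H7 sits on C8, and N7 sits on N2 as a second amino group. The formal charges on C8 and N4 are gone. The link from N4 to N2, drawn double in the reactant, is drawn single in the product.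

One molecule of ammonia is thus split across the two ends of a chain of three atoms, C8 and N2, with N4 between them. Several things are open. Does H7 leave N7 in the same movement in which it arrives at C8? Where on the path does the transition state lie? How high is the barrier? How long are the three changing bonds near each end of the path?

The path is followed from the reactant end. To speak of how far a bond has come, a measure is needed: bond orders are Wiberg bond orders in the IAO basis. For the energies, the level is B3LYP-D3(BJ)/def2-SVP in the gas phase and the energies are given in electronic energy, unless something else is named; a barrier is counted from the complex of the two partners. The place to look on the way up is the hydrogen H7, which stands between N7 and C8, and the gap between N2 and N7. 24% into the stretch of the path in which the bonds change, the electronic energy at B3LYP-D3(BJ)/def2-SVP in the gas phase stands at 19.3 kcal/mol above the complex of the two partners; C8-H7 is 1.70 Å long (bond order 0.16), N2-N7 is 2.43 Å long (0.13), N7-H7 is 1.06 Å long (0.78).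

The next thing to look at is the hand-over of the hydrogen itself, that is, the pair of bonds that share H7. In the calculation, along the path C8-H7 and N7-H7 change together. The position of the top of the path can then be asked for, and the transition state lies at 39% of the stretch of the path in which the bonds change. For the path as a whole, the path has a single stage.

The height of that top is the quantity that decides how readily ammonia is taken up. The optimised saddle point corresponds to a barrier of 28.8 kcal/mol in electronic energy above the complex of the two partners at B3LYP-D3(BJ)/def2-SVP in the gas phase. A single-point energy on the same geometries gives a barrier of 35.5 kcal/mol in electronic energy above the complex of the two partners at ωB97M-V/def2-TZVP//B3LYP-D3(BJ)/def2-SVP in the gas phase.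

What remains is the product end of the path. There the attention goes to the nitrogen-nitrogen contact between N2 and N7, to the distance that now separates H7 from its former partner N7, and to the energy. 98% into the stretch of the path in which the bonds change, the electronic energy at B3LYP-D3(BJ)/def2-SVP in the gas phase stands at 7.2 kcal/mol below the complex of the two partners; C8-H7 is 1.10 Å long (bond order 0.89), N2-N7 is 1.63 Å long (0.89), N7-H7 is 2.02 Å long (0.04).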